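`CC[C:7](C)=[N+:3]=[N-:5].CCO[C:1]#[CH:9]`

Two bonds have to be made in this case, C7-C9 and N5-C1, and none has to be broken outright. The reaction is `CC[C:7](C)=[N+:3]=[N-:5].CCO[C:1]#[CH:9]>>CCO[C:1]1=[CH:9][C@@:7](C)(CC)[N:3]=[N:5]1`. One partner is `CC[C:7](C)=[N+:3]=[N-:5]`, in which C7 carries a methyl and an ethyl group and is joined through N3 to the terminal N5; as drawn, N3 bears a positive and N5 a negative formal charge. The other partner is `CCO[C:1]#[CH:9]`, an alkyne whose C1 bears the ethoxy group while C9 bears only hydrogen. In the product `CCO[C:1]1=[CH:9][C@@:7](C)(CC)[N:3]=[N:5]1` the atoms C1, C9, C7, N3 and N5 make up a ring, the formal charges are gone, and C7 has become a stereocentre with four different neighbours.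

The drawn structures also show what happens to the bonds already present. C7-N3 drops to a single bond. The triple bond C9-C1 is drawn as a double bond in the product. At the transition state the reacting atoms form a ring of five atoms.

What the drawings leave open is the course of the change. Where on the path does the transition state lie? How high is it? How far has each new bond come at a given point, and does the change happen in one stage or in several?

Two conventions are needed for the discussion: bond orders are Wiberg bond orders in the IAO basis, and energies are given in electronic energy at B3LYP-D3(BJ)/def2-SVP in the gas phase, unless something else is named, and a barrier is counted from the complex of the two partners.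

The place to look is the pair of contacts between the partners, carbon to carbon at one end and nitrogen to carbon at the other. Near the reactant end of the path, at 3% of the stretch of the path in which the bonds change the electronic energy at B3LYP-D3(BJ)/def2-SVP in the gas phase is 9.7 kcal/mol above the complex of the two partners, with C7-C9 at 2.54 Å (bond order 0.07), N5-C1 at 2.72 Å (0.06).

The next matter is the location of the energy maximum. In the calculation, the transition state comes at 25% of the stretch of the path in which the bonds change, and judged by how far the bond changes have come, the transition state is early. The height of this point comes out as a barrier of 14.7 kcal/mol in electronic energy above the complex of the two partners at B3LYP-D3(BJ)/def2-SVP in the gas phase. A single-point evaluation on the same geometry yields a barrier of 16.4 kcal/mol in electronic energy above the complex of the two partners at ωB97M-V/def2-TZVP//B3LYP-D3(BJ)/def2-SVP in the gas phase.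

Beyond the saddle point the question is how each of the two contacts develops. For the carbon-carbon contact, C7-C9 is half changed at 38% of the stretch of the path in which the bonds change. For the nitrogen-carbon contact, N5-C1 is half changed at 53% of that stretch. As to the overall form of the process, along the path the bonds change in one stage.

What remains is the product end, where the ring has closed: at 100% of the stretch of the path in which the bonds change the electronic energy at B3LYP-D3(BJ)/def2-SVP in the gas phase is 53.9 kcal/mol below the complex of the two partners, with C7-C9 at 1.52 Å (bond order 1.00), N5-C1 at 1.55 Å (0.97).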